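Question: for the ring contraction `C=[C:3]1O[C:9](O)=[C:8](N)[N:4]1N>>C=[C:3]1O[C@@:9]1(O)/[C:8](N)=[N:4]/N`, how high is the barrier at each level of theory applied to it, and by how much does each level differ from the one that supplied the geometries?

At the saddle point the bonds change within a ring of four atoms: C3, N4, C8 and C9. The reactant `C=[C:3]1O[C:9](O)=[C:8](N)[N:4]1N` is a five-membered ring in which C3, the carbon that carries the exocyclic methylene group, is bonded to the ring oxygen and to N4. C9 bears the hydroxyl group and is drawn with a double bond to C8, which carries an amino group. In the step, N4-C3 breaks and C9-C3 forms. C9-C8 drops to a single bond, and N4-C8 rises to a double bond. The product `C=[C:3]1O[C@@:9]1(O)/[C:8](N)=[N:4]/N` therefore holds a three-membered ring of C3, the oxygen and C9, with the amidrazone-like chain of C8 and N4 hanging from C9.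

The saddle point and the minima on both sides were optimised at B3LYP-D3(BJ)/def2-SVP; every other level is a single point on those structures. Two things are open. What barrier does each level assign to this step? How does the reaction energy come out at each?

For the convention, energies are given in electronic energy at B3LYP-D3(BJ)/def2-SVP in the gas phase, unless something else is named, and a barrier is counted from the minimum at the reactant end of the path. As for the climb, with the saddle point and the minima on both sides kept as optimised at B3LYP-D3(BJ)/def2-SVP, the barrier in electronic energy above the minimum at the reactant end of the path in the gas phase comes to 65.8 kcal/mol at B3LYP-D3(BJ)/def2-SVP, 65.1 kcal/mol at B3LYP/def2-SVP, 67.3 kcal/mol at M06-2X/def2-TZVP and 66.2 kcal/mol at ωB97M-V/def2-TZVP.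

Now the reaction energies, in the same order of levels. The geometry's own level yields a 13.2 kcal/mol reaction energy in electronic energy between the minima at the two ends of the path at B3LYP-D3(BJ)/def2-SVP in the gas phase. With the dispersion term left out, the result is a 12.3 kcal/mol reaction energy in electronic energy between the minima at the two ends of the path at B3LYP/def2-SVP//B3LYP-D3(BJ)/def2-SVP in the gas phase. The next single point returns a 10.5 kcal/mol reaction energy in electronic energy between the minima at the two ends of the path at M06-2X/def2-TZVP//B3LYP-D3(BJ)/def2-SVP in the gas phase. The remaining one has a 9.7 kcal/mol reaction energy in electronic energy between the minima at the two ends of the path at ωB97M-V/def2-TZVP//B3LYP-D3(BJ)/def2-SVP in the gas phase.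

What remains is the shift of the barrier against the geometry's own level. On the dispersion term, at B3LYP-D3(BJ)/def2-SVP, in electronic energy, the D3(BJ) dispersion term moves the barrier, counted from the minimum at the reactant end of the path, by 0.7 kcal/mol, which counts as about the same. Then, in electronic energy in the gas phase, the change from B3LYP-D3(BJ)/def2-SVP to M06-2X/def2-TZVP//B3LYP-D3(BJ)/def2-SVP raises the barrier, counted from the minimum at the reactant end of the path, by 1.5 kcal/mol. Finally, in electronic energy in the gas phase, the change from B3LYP-D3(BJ)/def2-SVP to ωB97M-V/def2-TZVP//B3LYP-D3(BJ)/def2-SVP moves the barrier, counted from the minimum at the reactant end of the path, by 0.4 kcal/mol, which counts as about the same.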